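At the reactant end of the path the two partners stand apart, each with its bonds as drawn, and the whole change is written `[CH2:4]=[CH:1][O-:9].C1C[C:2](=[O:6])[CH:8]=[CH:10]C1>>C1C[C:2]([O-:6])=[CH:8][C@@H:10]([CH2:4][CH:1]=[O:9])C1`. The step drawn here, read from left to right, is a Michael addition of an enolate or phenolate through carbon.

One partner, `[CH2:4]=[CH:1][O-:9]`, holds two carbon atoms and one oxygen: the methylene end C4 is doubly bonded to C1, and C1 carries O9, which bears the formal negative charge. The other partner, `[O:6]=[C:2]1[CH:8]=[CH:10]CCC1`, is a six-membered ring ketone. In it C2 carries the carbonyl oxygen O6 and is joined to C8, C8 is doubly bonded to C10, and three methylene groups link C10 back to C2. The product as drawn, `[O:9]=[CH:1][CH2:4][C@@H:10]1[CH:8]=[C:2]([O-:6])CCC1`, keeps that six-membered ring. C10 now carries a two-carbon chain through C4, and that chain ends at C1 with O9 as an aldehyde oxygen. The formal negative charge stands on O6 in this drawing.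

One bond forms between the partners, C4-C10. Other bonds change their order as well. In the chain, C1-O9 rises to a double bond and C4-C1 drops to a single bond. In the ring, C10-C8 drops to a single bond, C8-C2 rises to a double bond and C2-O6 drops to a single bond.

The path has a single stage. Unless the sentence names something else, read every energy as electronic energy at B3LYP-D3(BJ)/ma-def2-SVP (with p functions on hydrogen) in a conductor-like polarizable continuum model of dimethyl sulfoxide and every barrier as measured from the complex of the two partners; the geometries were optimised in that medium too. Throughout, by bond order is meant the Wiberg bond order in the IAO basis.

The bond to look at is C4-C10, which joins the methylene end to the ring carbon C10: 25% of the way along the stretch of the path in which the bonds change, the electronic energy at B3LYP-D3(BJ)/ma-def2-SVP (with p functions on hydrogen) in a conductor-like polarizable continuum model of dimethyl sulfoxide lies 3.3 kcal/mol above the complex of the two partners; C4-C10 measures 2.62 Å (bond order 0.12). Where does the transition state lie? The transition state lies at 55% of the stretch of the path in which the bonds change. The atoms to look at are still C4 and C10: 55% of the way along the stretch of the path in which the bonds change, the electronic energy at B3LYP-D3(BJ)/ma-def2-SVP (with p functions on hydrogen) in a conductor-like polarizable continuum model of dimethyl sulfoxide lies 5.7 kcal/mol above the complex of the two partners; C4-C10 measures 2.24 Å (bond order 0.36). The path goes on beyond the point at 55% of that stretch: the energy there is still 15.0 kcal/mol above the minimum at the product end of the path. The calculation gives a reaction energy of -9.3 kcal/mol in electronic energy between the minima at the two ends of the path at B3LYP-D3(BJ)/ma-def2-SVP (with p functions on hydrogen) in a conductor-like polarizable continuum model of dimethyl sulfoxide.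

How high is the barrier? The climb comes out as a barrier that comes to 5.7 kcal/mol in electronic energy above the complex of the two partners at B3LYP-D3(BJ)/ma-def2-SVP (with p functions on hydrogen) in a conductor-like polarizable continuum model of dimethyl sulfoxide. Beside it stands a barrier that comes to 11.5 kcal/mol in electronic energy above the complex of the two partners at ωB97M-V/def2-TZVP//B3LYP-D3(BJ)/ma-def2-SVP (with p functions on hydrogen) in a conductor-like polarizable continuum model of dimethyl sulfoxide. How far has the forming bond come at the transition state? At the transition state the forming bond stands at 38% of its change in bond order; under 40% counts as early and over 60% as late, so it is early; the per cent of the stretch measures something else, the place on the way.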